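What happens at the reacting atoms of the step `[H]/[N:3]=[C:9](\CCN)[O:4][CH3:5]>>NCC[C:9]([NH:3][CH3:5])=[O:4]`, and what does its barrier come to?

The bonds change in a ring of four reacting atoms at the saddle point: N3, C9, O4 and C5. The steps classed with this one are steps that start from one molecule, taken from two public data sets and computed anew; they share one pattern of bonds with it: a carbon-nitrogen bond forms, a carbon-oxygen bond breaks, a carbon-oxygen single bond becomes a double bond and a carbon-nitrogen double bond becomes a single bond. The sorting looks at the changing bonds and at which of them share an atom, at nothing beyond in the molecule; the members hold up to 9 non-hydrogen atoms.

The reactant `[H]/[N:3]=[C:9](\CCN)[O:4][CH3:5]` is an open-chain methyl imidate. C9 is the imidate carbon: it carries a double bond to N3, a single bond to O4 and a chain of two methylene groups that ends in a primary amino group. N3 bears one hydrogen. O4 bears C5, the carbon of a methyl group with three hydrogens of its own. The amino nitrogen at the end of the chain is no reacting atom. The methyl carbon C5 changes its partner within the one molecule: the new C5-N3 bond forms and the C5-O4 bond breaks. In the same step C9-O4 rises to a double bond and N3-C9 drops to a single bond. What is new in the product `[CH3:5][NH:3][C:9](=[O:4])CCN` is a secondary amide group at C9: O4 is now a carbonyl oxygen bonded to C9 alone, and N3 bears C5, one hydrogen and C9.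

One level throughout, B3LYP-D3(BJ)/def2-SVP, gas phase, geometries and harmonic frequencies included; in this class one molecule passes through the saddle point; each barrier is taken from the minimum at the reactant end of the path. Zero-point energy is what a molecule's vibrations keep at absolute zero; a barrier takes in its change from starting point to saddle point. This step has an electronic barrier of 55.8 kcal/mol; with zero-point energy it stands at 53.4 kcal/mol: a correction of -2.4 kcal/mol. 46 steps of the class are counted: their median correction is -2.1 kcal/mol, and four of five run from -3.1 kcal/mol to -1.1 kcal/mol; this step's correction lies inside that range. The rule to carry over: electronic barrier less 2.1 kcal/mol gives the barrier with zero-point energy, within 1.0 kcal/mol for at least four in five counted steps. What the median correction gives here, 53.7 kcal/mol, misses the computed 53.4 kcal/mol by 0.3 kcal/mol: inside the margin.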